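`Fc1ccc([CH2:4]/[CH:8]=[CH:6]\[CH:2]=[CH:1]/[CH:3]=[CH2:10])cc1>>Fc1ccc(/[CH:4]=[CH:8]/[CH:6]=[CH:2]\[CH:1]=[CH:3]/[CH3:10])cc1`

`CC(C)(C)O[CH2:4]/[CH:8]=[CH:6]\[CH:2]=[CH:1]/[CH:3]=[CH2:10]>>CC(C)(C)O/[CH:4]=[CH:8]/[CH:6]=[CH:2]\[CH:1]=[CH:3]/[CH3:10]`

The two reactions shown share their class: either one, taken from left to right as drawn, is a [1,7]-sigmatropic hydrogen shift.

The single change between the two reactions is the group on C4: the 4-fluorophenyl member has a benzene ring there, joined through one ring carbon, with fluorine on the ring carbon opposite that join; the tert-butoxy member has an oxygen there, which carries a tert-butyl group. On the left-hand side of each reaction stands an open chain of seven carbons, in the order C4, C8, C6, C2, C1, C3, C10. C4 is a saturated carbon with H4, a second hydrogen and the group; from C8 to C10 three double bonds alternate with single bonds, and C10 is a methylene end. On the right-hand side the same chain ends in a methyl group at C10, and C4 is a double-bonded carbon with one hydrogen and the group. The H4-C10 bond is new on the right-hand side, and the H4-C4 bond is gone. C4-C8, C6-C2 and C1-C3 each rise to a double bond; C8-C6, C2-C1 and C3-C10 each drop to a single bond. In both members and on both sides, the group stands directly on C4, one of the atoms whose bonds change.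

Which member has the lower, that is the more negative, reaction energy is said only for differences above 1.0 kcal/mol; for both members the reaction energy is taken between the reactant and the product, each at its lowest located minimum, right-hand side less left-hand side; the four reaction energies are computed at B3LYP-D3(BJ)/def2-SVP for the gas phase; structures are not part of the comparison: reactants and products are those of B3LYP-D3(BJ)/def2-SVP, and so are the harmonic frequencies; each free energy is that of ideal gases at 1 atm and 298.15 K.

The 4-fluorophenyl member's reaction energy in electronic energy amounts to -7.8 kcal/mol, the tert-butoxy member's to -9.4 kcal/mol: a difference of 1.6 kcal/mol, and the tert-butoxy member lies lower.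

The 4-fluorophenyl member has a reaction energy of -7.5 kcal/mol in free energy, the tert-butoxy member one of -10.4 kcal/mol, so that the tert-butoxy member lies 2.9 kcal/mol lower.

The tert-butoxy member's reaction energy less the 4-fluorophenyl member's equals the energy of an exchange on paper, in which the tert-butoxy member's reaction runs forwards and the 4-fluorophenyl member's backwards.

As the kind of energy changes, the 4-fluorophenyl member's reaction energy shifts by +0.3 kcal/mol, the tert-butoxy member's by -1.0 kcal/mol; with its sign, the difference is -1.6 kcal/mol before and -2.9 kcal/mol after the change, 1.3 kcal/mol apart.

Within the class (140 counted pairs from 63 reactions), a reaction energy shifts by 0.3 kcal/mol in the median, a difference by 0.5 kcal/mol (sizes only); eight in ten differences change by 0.8 kcal/mol at most; of 90 pairs with a lower member in electronic energy, that member is still the lower in free energy in 80, the other one in none, and the call is too close in 10; this pair is part of that count.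

In the case of one more pair from this class, the difference in electronic energy is kept as the estimate in free energy, with 0.8 kcal/mol either way covering eight cases out of ten; the ranking is kept in 80 of 90 ranked pairs; here the difference is no steadier than a single reaction energy, whose median shift is 0.3 kcal/mol against 0.5 kcal/mol; whether the harmonic treatment is right in itself, these counts do not say.

For this pair the rule is off by 1.3 kcal/mol, a miss outside the 0.8 kcal/mol that covers eight pairs in ten; and the tert-butoxy member keeps the lower reaction energy from electronic energy to free energy.

How often such an estimate holds was counted on some computed cases of the class; for further cases it may hold less often.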